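Which bonds have to be made in `C=CC[N:3]=[N+:6]=[N-:2].C[C:1]#[C:4]Br>>C=CC[n:3]1[n:6][n:2][c:4](Br)[c:1]1C`? Two, and you can read them straight off the labels: N3-C1 forms and N2-C4 forms. And which have to be broken? None outright. C1-C4 and N6-N2 remain in the product, each as a bond of the new ring, and C1-C4 starts out as the triple bond of the alkyne.

Now take the partners in turn. What do you have on the left? An azide, three nitrogens in a row: N3 carries the allyl group, N6 in the middle carries the formal plus charge, and N2 at the end carries the formal minus charge. Beside it stands an alkyne with a methyl group on C1 and a bromine on C4. Its two ends differ, so there are two ways for the partners to meet. Which one is drawn? The allyl-bearing nitrogen N3 goes to the methyl-bearing carbon C1, and the end nitrogen N2 goes to the bromine-bearing carbon C4.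

What does that build? A ring of five atoms, running N3, N6, N2, C4, C1 and back to N3: a triazole. The azide brings three ring atoms, the alkyne two. Walk around the ring and you meet the allyl group on N3, the methyl group on the neighbouring C1 and the bromine on C4, and N6 and N2 bear no substituent. C1 keeps its methyl group and gains N3 as a neighbour; C4 keeps its bromine and gains N2. N6 forms no new bond; it stands between N3 and N2 in the ring. The formal charges of the azide are gone from the product as drawn. The double bond of the allyl group stands in the product just as it stands in the azide, so that side chain is a spectator.

How high is the climb to the saddle point?

Energies are electronic, at B3LYP-D3(BJ)/def2-SVP; the barrier is counted from the complex of the two partners; each number in a solvent rests on single points at the gas-phase geometries and is set against the gas phase; 0.5 kcal/mol or less counts as about the same. In the calculation, this step has a barrier of 20.4 kcal/mol in the gas phase. For acetonitrile, the conductor-like model raises the barrier by 0.1 kcal/mol; SMD lowers it by 0.5 kcal/mol: both count as about the same as in the gas phase. For toluene, the conductor-like model raises the barrier by 0.1 kcal/mol; SMD lowers it by 0.4 kcal/mol: both count as about the same as in the gas phase. In the conductor-like model the barrier comes out about the same in acetonitrile and in toluene: 0.0 kcal/mol apart. By charge is meant the IAO charge. The labelled atoms are the three azide nitrogens N3, N6 and N2 and the two alkyne carbons C1 and C4, and at them N3-C1 and N2-C4 form and C1-C4 and N6-N2 turn into ring bonds. At the transition state the labelled atoms bear 0.26 e less charge, signs aside, than at the reactant end of the path. Of every 100 steps computed alike whose labelled atoms bear over 0.10 e less charge, signs aside, at the transition state, acetonitrile in the conductor-like model lowers the barrier in 31, leaves it about the same in 37 and raises it in 32: this step is one of the 37 with about the same barrier; in SMD acetonitrile leaves this step's barrier about the same.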